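Which groups sit on or next to the reacting atoms of `C/[N:4]=[C:7](\C)[CH-:5][N+:3]#[C:2]c1cccc([N+](=O)[O-])c1>>C[n:4]1[c:7](C)[cH:5][n:3][c:2]1-c1cccc([N+](=O)[O-])c1`?

As drawn, from left to right, this step is a ring closure of a C-imidoyl nitrile ylide to an imidazole.

What does the reactant hold at each end? In `C/[N:4]=[C:7](\C)[CH-:5][N+:3]#[C:2]c1cccc([N+](=O)[O-])c1` the reacting atoms form an open chain of five atoms, running N4, C7, C5, N3, C2. At one end, N4 carries a methyl group. At the other end, C2 carries a phenyl ring, and that ring bears a nitro group in the meta position.

What stands between the two ends? C7 carries the second methyl group and has a double bond to N4. C5 carries one hydrogen and a formal negative charge. N3 carries a formal positive charge and is joined to C5 by a single bond and to C2 by a triple bond. N3 has no substituent of its own.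

Which bonds change? C2-N4 is the one new bond, and it closes the ring. No bond breaks. C7-N4 drops to a single bond. C5-C7 rises to a double bond. C2-N3, a triple bond in the reactant, drops to a double bond.

What is new in the product? The molecule `C[c:7]1[cH:5][n:3][c:2](-c2cccc([N+](=O)[O-])c2)[n:4]1C` holds a five-membered ring, an imidazole, and the formal charges on C5 and N3 are gone. N4 now bears its methyl group and two ring bonds, while C2 bears the nitrophenyl ring between the two ring nitrogens.

Barriers from the reactant at its lowest located minimum, in electronic energy, in the gas phase, on geometries optimised at B3LYP-D3(BJ)/def2-SVP. This step's barrier is 1.4 kcal/mol at B3LYP-D3(BJ)/def2-SVP and 2.6 kcal/mol at ωB97M-V/def2-TZVP: it moves by +1.2 kcal/mol. In its class, 40 steps computed alike, the same change comes to -0.5 kcal/mol in the median and to between -0.9 kcal/mol and +1.0 kcal/mol in eight of ten: this step lies over the upper end of that span. Between B3LYP-D3(BJ)/def2-SVP and ωB97M-V/def2-TZVP the class's median move is small, -0.5 kcal/mol: on a next step of this class computed alike it is the allowance that counts: 1.5 kcal/mol around the barrier at B3LYP-D3(BJ)/def2-SVP with the median added, as in eight of ten or more of these steps. For this step the sum did not come within the allowance: 0.9 kcal/mol, 1.7 kcal/mol from its barrier at ωB97M-V/def2-TZVP; with nothing added the two barriers lie 1.2 kcal/mol apart; this step is itself among the 40 steps counted.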